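`[CH:8]#[N+:5][O-:9].C[C:6](c1ncco1)=[O:3]`

What does one methyl group in place of hydrogen on C8 do to the ring closure of `C#[N+][O-]` with `CC(=O)c1ncco1`? The hydrogen member is drawn as `[CH:8]#[N+:5][O-:9].C[C:6](c1ncco1)=[O:3]>>C[C@:6]1(c2ncco2)[O:9][N:5]=[CH:8][O:3]1`. The methyl member starts from `CC#[N+][O-]` and is drawn as `C[C:8]#[N+:5][O-:9].C[C:6](c1ncco1)=[O:3]>>C[C:8]1=[N:5][O:9][C@@:6](C)(c2ncco2)[O:3]1`. In each, two bonds form, C8-O3 and O9-C6, and a ring of five atoms closes through C6, O9, N5, C8 and O3. In the same step O3-C6 drops to a single bond, and C8-N5 ends as the double bond of the ring. The varied group stands directly on C8, an atom that gains a bond. The ketone partner is identical in both reactions, and its carbon C6 and oxygen O3 are the atoms that meet the varied partner.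

Three questions are open. How high is the barrier in each member? Does the change at C8 alter how far C8-O3 has come, and how far O9-C6 has come? How evenly do the two new bonds grow?

For the energies, barriers are counted from the separated molecules; unless something else is named they are given in electronic energy, in the gas phase, at ωB97M-V/def2-TZVP//B3LYP-D3(BJ)/def2-SVP. On the barrier itself, from the hydrogen member to the methyl member the barrier in electronic energy above the separated molecules at ωB97M-V/def2-TZVP//B3LYP-D3(BJ)/def2-SVP in the gas phase goes down by 4.7 kcal/mol, from 15.8 kcal/mol to 11.1 kcal/mol.

Now the transition states. To follow the bonds there, note that by bond order is meant the Wiberg bond order in the IAO basis, at B3LYP-D3(BJ)/def2-SVP. The inquiry starts at C8-O3, the new bond on the substituted carbon, and then turns to O9-C6, the new bond at the other end of the forming ring. On these two bonds, the two members are about the same in the mean share of their change in bond order that the two forming bonds have made, the share of its change in bond order that C8-O3 has made and the share of its change in bond order that O9-C6 has made, all at the transition state. As for the position on the path, the transition state is early in both members.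

What remains is the evenness of the two bonds. Here the synchronicity at the transition state of the methyl member, 0.94, is larger than that at the transition state of the hydrogen member, 0.84, and C8-O3 and O9-C6 are about equally far along at the transition state of the methyl member.

The step ends in the rings `C[C@@]1(c2ncco2)OC=NO1` and `CC1=NO[C@@](C)(c2ncco2)O1`, and the reaction energy in electronic energy between the separate, relaxed molecules of the two sides at ωB97M-V/def2-TZVP//B3LYP-D3(BJ)/def2-SVP in the gas phase for the hydrogen member, -35.8 kcal/mol, is higher than that for the methyl member, -38.2 kcal/mol.

For the method that supplied the geometries, the barrier in electronic energy above the separated molecules at B3LYP-D3(BJ)/def2-SVP in the gas phase for the hydrogen member, 12.6 kcal/mol, is higher than that for the methyl member, 8.8 kcal/mol.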